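Bonds to account for, reading `FC(F)(F)c1ccc(/[N:6]=[CH:2]/[CH:4]=[CH:1]\[CH3:3])cc1>>FC(F)(F)c1ccc([NH:6]/[CH:2]=[CH:4]\[CH:1]=[CH2:3])cc1` from left to right: H3-N6 forms and H3-C3 breaks. The step drawn here, read from left to right, is a [1,5] sigmatropic shift of hydrogen from a methyl group, cis to the imine carbon and facing the lone pair of nitrogen, to the nitrogen of a 1-azadiene, giving a dienamine. The reactant is an open chain running N6, C2, C4, C1, C3. N6 is double-bonded to C2 and single-bonded to a benzene ring that carries a trifluoromethyl group para to N6. Across the C2-N6 double bond that ring stands trans to C4. C2 bears one hydrogen and a single bond to C4. C4 and C1 each bear one hydrogen and share a double bond, with C2 and C3 cis across it. C3 is the methyl carbon: H3, two further hydrogens, and a single bond to C1. N6 bears no hydrogen here, and no atom of the molecule carries a formal charge. With the former H3 on N6, the double bonds of the chain change places. C2-N6 drops to a single bond, and so does C1-C4. C4-C2 rises to a double bond, and so does C3-C1. In the product N6 is an amine nitrogen bearing the former H3, C2 and the benzene ring, C3 is a methylene end, and across the new C4-C2 double bond N6 and C1 stand cis. Barriers from the reactant at its lowest located minimum, in electronic energy, in the gas phase, on geometries optimised at B3LYP-D3(BJ)/def2-SVP. At B3LYP-D3(BJ)/def2-SVP this step's barrier is 24.9 kcal/mol, at B3LYP-D3(BJ)/def2-TZVP 26.5 kcal/mol: a move by +1.6 kcal/mol. Computed alike, 193 steps of its class show a median move of +1.8 kcal/mol; the middle eight tenths reach from +1.5 kcal/mol to +2.7 kcal/mol: this step lies inside that span. For a next step of this class computed alike, add the class's median to its barrier at B3LYP-D3(BJ)/def2-SVP and allow 0.9 kcal/mol either way for the barrier at B3LYP-D3(BJ)/def2-TZVP: in eight of ten cases or more a counted step stayed within the allowance. This step's own barriers, 24.9 kcal/mol at B3LYP-D3(BJ)/def2-SVP and 26.5 kcal/mol at B3LYP-D3(BJ)/def2-TZVP, differ by 1.6 kcal/mol; the median puts the sum at 26.7 kcal/mol, a distance of 0.2 kcal/mol: within the allowance. The 193 steps counted include this step.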